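Bonds to make and break, read off `CC(=O)N/[CH:9]=[CH:2]/[CH:7]=[CH:8]\[CH:4]=[CH2:6]>>CC(=O)N[C@H:9]1[CH2:6][CH:4]=[CH:8][CH:7]=[CH:2]1`: C6-C9 forms between the two ends of the chain, and the three double bonds of the chain all have to relocate.

As drawn, from left to right, this step is a 6 pi electrocyclic ring closure.

The reactant is an open chain of six carbons, running C9, C2, C7, C8, C4, C6, with double and single bonds in alternation: C9-C2, C7-C8 and C4-C6 are the double bonds as drawn. C9 bears the acetamido group through its nitrogen, plus one hydrogen. C6 is a plain methylene end. C2, C7, C8 and C4 each carry one hydrogen and no other substituent. Two of the double bonds have a drawn geometry worth noting down: at C9-C2 the nitrogen and C7 stand trans, and at C7-C8 the atoms C2 and C4 stand cis. The terminal C4-C6 double bond has nothing to specify.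

Now the bookkeeping. C6-C9 is the one bond that forms, and no bond breaks outright. C4-C6, C7-C8 and C2-C9 each drop to a single bond. C4-C8 rises to a double bond, and so does C7-C2. No hydrogen moves, and the acetamido group keeps its carbonyl, its methyl and its nitrogen hydrogen as they were.

What is new in the product is a six-membered ring of carbons, closed by C6-C9, with its two double bonds at C4-C8 and C7-C2. C6 is now a ring methylene, and C9 is a saturated ring carbon bearing the nitrogen and one hydrogen, a stereocentre drawn in one configuration.

Electronic energies in the gas phase, barriers from the reactant at its lowest located minimum; both levels on geometries from B3LYP-D3(BJ)/def2-SVP.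

26.6 kcal/mol at B3LYP-D3(BJ)/def2-SVP, 27.2 kcal/mol at B3LYP-D3(BJ)/def2-TZVP: this step's barrier moves by +0.6 kcal/mol between the two.

In its class, 171 steps computed alike, the same change comes to +0.6 kcal/mol in the median and to between +0.1 kcal/mol and +1.0 kcal/mol in eight of ten: this step lies inside that span.

A next step of this class computed alike: its barrier at B3LYP-D3(BJ)/def2-SVP plus the class's median, give or take 0.5 kcal/mol, is what to expect at B3LYP-D3(BJ)/def2-TZVP: it held in eight of ten or more of these steps.

Held against this step: the sum, 27.2 kcal/mol, lies 0.0 kcal/mol from the barrier at B3LYP-D3(BJ)/def2-TZVP, 27.2 kcal/mol: inside the allowance.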